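Notes to self, starting at the reactant end, where the two molecules are still separate and every bond is as drawn. One partner is `C=CC[N+:9](=[CH2:5])[O-:1]`. It carries an allyl group on N9, a methylene end C5 double-bonded to N9, and O1 with the formal negative charge against the positive N9. The other partner is `CO[C:3]#[CH:6]`, a triple bond between C3 and C6, with the methoxy group on C3 and a hydrogen on C6. The product is `C=CC[N:9]1[CH2:5][C:3](OC)=[CH:6][O:1]1`, a five-membered ring made of O1, N9, C5, C3 and C6.

Reading the drawings against each other gives the bookkeeping. C5-C3 forms and O1-C6 forms, which makes two new bonds. C5-N9 drops to a single bond. C3-C6 goes from the triple bond of the alkyne to the double bond of the ring. The allyl group and the methoxy group are carried along unchanged. At the saddle point the reacting atoms form a ring of five atoms.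

Questions for the walk along the path. Does it go through in one go or with a stop on the way? Where on the path does the transition state lie? How high is it? And where does each of the two new bonds stand at the points I look at?

Conventions, so I do not mix things up later: bond orders are Wiberg bond orders in the IAO basis and charges are IAO charges. Also, energies are given in electronic energy at B3LYP-D3(BJ)/def2-SVP in the gas phase, unless something else is named, and a barrier is counted from the complex of the two partners.

On the overall shape, the path runs in one stage.

Now the climb. What to watch is the pair of gaps, methylene carbon to methoxy-bearing carbon and oxygen to the terminal alkyne carbon. On the way up, at 26% of the stretch of the path in which the bonds change the electronic energy at B3LYP-D3(BJ)/def2-SVP in the gas phase is 14.3 kcal/mol above the complex of the two partners, with C5-C3 at 2.25 Å (bond order 0.22), O1-C6 at 2.34 Å (0.18).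

Next thing to locate is the top. In the calculation, the transition state comes at 35% of the stretch of the path in which the bonds change. As a label for it, judged by how far the bond changes have come, the transition state is early. The height of the top is a barrier in electronic energy above the complex of the two partners at B3LYP-D3(BJ)/def2-SVP in the gas phase that comes to 15.2 kcal/mol. A single-point energy on the same geometry puts it at a barrier in electronic energy above the complex of the two partners at ωB97M-V/def2-TZVP//B3LYP-D3(BJ)/def2-SVP in the gas phase that comes to 18.4 kcal/mol.

How do the two new bonds move through their own changes? For the carbon-carbon one, C5-C3 reaches half of its change at 44% of the stretch of the path in which the bonds change. For the oxygen-carbon one, O1-C6 reaches half of its change at 55% of that stretch.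

Last stop is on the product side of the top, where the thing to check is how close the two contacts are to ordinary ring bonds and where the energy sits relative to the starting complex. Computed there, at 75% of the stretch of the path in which the bonds change the electronic energy at B3LYP-D3(BJ)/def2-SVP in the gas phase is 10.7 kcal/mol below the complex of the two partners, with C5-C3 at 1.61 Å (bond order 0.89), O1-C6 at 1.86 Å (0.74).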